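`O=[C:1]=[CH:9]Br.COc1ccccc1[CH:8]=[O:6]>>COc1ccccc1[C@@H:8]1[C@@H:9](Br)[C:1](=O)[O:6]1`

`O=[C:1]=[CH:9]Br.FC(F)[CH:8]=[O:6]>>O=[C:1]1[C@H:9](Br)[C@@H:8](C(F)F)[O:6]1`

The pair shown is made of two reactions of a single class: from left to right as drawn, a [2+2] cycloaddition of a ketene with a carbonyl compound to a beta-lactone each time.

The 2-methoxyphenyl member and the difluoromethyl member share one ketene on the left-hand side, in which C1 carries the ketene oxygen and C9 carries bromine and a hydrogen. Beside it in each case stands an aldehyde, with C8 as its carbonyl carbon and O6 as its carbonyl oxygen. The right-hand side of each reaction is one molecule, a beta-lactone with a four-membered ring. The bond changes are common to both members. C9-C8 forms, joining the bromine-bearing carbon of the ketene to the aldehyde carbon, and C1-O6 forms, joining the central ketene carbon to the aldehyde oxygen. No bond breaks as drawn: C9-C1 drops to a single bond, and C8-O6 drops to a single bond. The one group that is changed stands on C8, an atom whose bonds change. In the 2-methoxyphenyl member it is a benzene ring, bound to C8 through a ring carbon, with a methoxy group on the ring position next to that carbon. In the difluoromethyl member it is a carbon bearing two fluorines and a hydrogen, bound directly to C8. On the left-hand side this group stands on the aldehyde carbon; on the right-hand side it stands on the lactone ring at C8, next to O6 and C9.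

The reaction energies compared are electronic ones, from the single level B3LYP-D3(BJ)/def2-SVP; either member's reaction energy is a difference between the separate, relaxed molecules of the two sides: right-hand side less left-hand side; reaction energies are ranked with their signs, the more negative being the lower, and not ranked at 1.0 kcal/mol or less apart; the four numbers rest on the structures optimised in the gas phase.

In the gas phase the 2-methoxyphenyl member shows a reaction energy of -33.6 kcal/mol, the difluoromethyl member one of -40.4 kcal/mol, so that the difluoromethyl member lies 6.8 kcal/mol lower.

The reaction energies in a conductor-like polarizable continuum model of acetonitrile are -33.0 kcal/mol (the 2-methoxyphenyl member) and -41.2 kcal/mol (the difluoromethyl member); the difluoromethyl member's reaction energy is the lower of the two, by 8.2 kcal/mol.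

The difference, the difluoromethyl member's reaction energy less the 2-methoxyphenyl member's, is what a formal exchange would cost or give: the difluoromethyl member's reaction forwards together with the 2-methoxyphenyl member's backwards.

As the medium changes, the 2-methoxyphenyl member's reaction energy shifts by +0.6 kcal/mol, the difluoromethyl member's by -0.8 kcal/mol; the difference reads -6.8 kcal/mol in the gas phase and -8.2 kcal/mol in the conductor-like model of acetonitrile and so changes by 1.4 kcal/mol.

Within the class (461 counted pairs from 357 reactions), a reaction energy shifts by 0.5 kcal/mol in the median, a difference by 0.3 kcal/mol (sizes only); eight in ten differences change by 0.8 kcal/mol at most; a lower member can be named in the gas phase in 393 pairs: in the conductor-like model of acetonitrile the same member is lower in 383, the other in none, and the call is too close in 10; this pair is part of that count.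

If a further pair from the class is to be judged, the difference in the gas phase is kept as the estimate in the conductor-like model of acetonitrile, with 0.8 kcal/mol either way covering eight cases out of ten; the lower member stays the lower in 383 of 393 pairs that can be ranked; for a single reaction energy the median shift is 0.5 kcal/mol, above the difference's 0.3 kcal/mol yet under two times that; the counts compare one setting with the other and give no verdict on the continuum model.

Held against that rule, this pair's difference changes by 1.4 kcal/mol, outside the rule's 0.8 kcal/mol; in the gas phase as in the conductor-like model of acetonitrile, the lower reaction energy belongs to the difluoromethyl member.

How often such an estimate holds was counted on some computed cases of the class; for further cases it may hold less often.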